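`C=[C:8](C)[C:3](C)=O.N[CH:6]=[O:2]`

The bonds to be made are C8-C6 and C3-O2, the bond to be broken is C3-C8, and you read them off `C=[C:8](C)[C:3](C)=O.N[CH:6]=[O:2]>>C=[C:8](C)[C@H:6](N)[O:2][C:3](C)=O`. The class of this step gathers steps that start from two molecules, drawn from a public data set and recomputed alike, in each of which, as here, a carbon-carbon bond forms, a carbon-oxygen bond forms, a carbon-carbon bond breaks and a carbon-oxygen double bond becomes a single bond. The class takes in which changing bonds share an atom and leaves out all else in a structure; in size the members go up to 10 non-hydrogen atoms.

What do you start from? One molecule is an unsaturated ketone. Its carbonyl carbon C3 bears a methyl group and a doubly bonded oxygen, and C3-C8 is the single bond that breaks. C8 is an alkene carbon with a methyl group and a double bond to a terminal methylene. The other molecule is formamide: C6 bears an amino group and one hydrogen, and O2 is doubly bonded to it. Which atom meets which? C8 meets C6 in the new bond C8-C6, C3 meets O2 in the new bond C3-O2, and C6-O2 drops to a single bond. At the saddle point the reacting atoms form a ring of four atoms. And what is new in the product? O2 is now an ester oxygen bridging C6 and C3, with C3 the carbonyl carbon of an acetate group. C6 is now a stereocentre, drawn with one configuration, and you find on it the amino group, its hydrogen, O2 and the alkene carbon C8.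

Gas phase, electronic energies, barriers from the separated molecules; the geometries come from B3LYP-D3(BJ)/def2-SVP. This step's barrier reads 65.9 kcal/mol at B3LYP/def2-SVP and 59.5 kcal/mol at B3LYP-D3(BJ)/def2-SVP, a move by -6.4 kcal/mol. Of its class 73 steps are computed alike: for them that move has a median of -5.4 kcal/mol, and eight of ten lie between -7.3 kcal/mol and -4.3 kcal/mol: this step lies inside that span. Take the barrier at B3LYP/def2-SVP of a next step computed alike and add the median of its class; the barrier at B3LYP-D3(BJ)/def2-SVP should lie within 1.9 kcal/mol of that: of the steps counted, eight of ten or more bear that out. Taken as it is, this step's barrier at B3LYP/def2-SVP misses the one at B3LYP-D3(BJ)/def2-SVP by 6.4 kcal/mol; once the median is added the distance is 1.0 kcal/mol (the sum: 60.5 kcal/mol): within the allowance. The 73 steps counted include this step.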